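`[Rh+2:6]<-1<-2<-3<-4([O:5]C(=[O:4])C(C)(C)C)(<-[n:3]5c(-c6[cH:1]cc(OC)cc6)ccc6C(CCCc56)=O)<-[c]5([c]4([c-]3([c]2([c]51C)C)C)C)C`

Look first at the organic partner: a pyridine held to Rh6 through N3, with a six-membered ketone ring fused on one side and a benzene ring on the carbon beside N3. That benzene ring carries a methoxy group, and C1 sits next to the link between the two rings. `[Rh+2:6]<-1<-2<-3<-4([O:5]C(=[O:4])C(C)(C)C)(<-[n:3]5c(-c6[cH:1]cc(OC)cc6)ccc6C(CCCc56)=O)<-[c]5([c]4([c-]3([c]2([c]51C)C)C)C)C>>[Rh+2:6]<-1<-2<-3<-4<-5(<-[O:5]=C([OH:4])C(C)(C)C)([c:1]6c(-c7[n:3]1c1CCCC(c1cc7)=O)ccc(OC)c6)<-[c-]1(C)[c]5([c]4(C)[c]2([c]31C)C)C` What sits on the metal? In the starting complex Rh6 bears pentamethylcyclopentadienyl and pivalate. At the start C1 is within reach of Rh6, a contact that is not drawn. What does the step do? What happens here is a carbon-hydrogen cleavage at rhodium in which a bound carboxylate takes the hydrogen. In the drawing Rh6-C1 and H1-O4 form while C1-H1 breaks. Which form do you start from? The start is the form with one arm of the carboxylate free, and the cost of getting there from the chelate is not counted. The source of the structures and energies is a neural network potential named OrbMol v2.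

The forecaster had the structures, the kind of step and a remark on the starting form, and no number. It reasoned that the start stood well along the path, with pivalate held through O5 alone, N3 on the metal and C1 already touching Rh6 side-on, so that opening the chelate and twisting the aryl ring were largely paid for before the count began. It called for a small barrier, owed mainly to stretching C1-H1 while the pendant oxygen O4 swung in. The fairly strong base pivalate helped, the methoxy group did little at C1, and the fused saturated ring beside N3 added a little strain against the pentamethylcyclopentadienyl group as the five-membered metallacycle formed. For the end it pictured a strong bond from Rh6 to C1 and neutral pivalic acid held by its carbonyl oxygen O5, with H1 likely still interacting with the aryl carbon or the metal-bound region. Trading an anionic oxygen donor for a neutral one cost energy in this cation, it judged, but the metal-aryl bond and the new oxygen-hydrogen bond compensated, leaving a mildly downhill step. At the saddle it looked for a fairly synchronous passage, with the metal-carbon bond nearly formed, C1-H1 substantially stretched and the proton roughly midway in transit.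

Now the calculation. OrbMol v2 aims to copy ωB97M-V/def2-TZVPD; a small network taught at this level on like steps corrected its electronic energies. The complex carries one positive charge in all, with no counterion. Values are gas-phase electronic energy, measured from the starting minimum. The path crosses a saddle point 6.3 kcal/mol above the start. The path began from a single initial conformer. For the barrier the forecast came to 7.0 kcal/mol, 0.7 kcal/mol too high. The electronic energies include no zero-point energy, while a hydrogen moves in this step. Where does the step end? The end lies 10.1 kcal/mol below the start, leaving 16.4 kcal/mol for the reverse step. On end minus start the forecaster offered -4.0 kcal/mol, which is 6.1 kcal/mol too high.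

What does the saddle point look like? Rh6-C1 is 2.21 Å at the top, against 2.60 Å at the outset and 2.03 Å at the finish. The guess for Rh6-C1 at the transition state, 2.17 Å, proved 0.04 Å too short. C1-H1 is 1.09 Å at the outset and 1.32 Å at the top. For C1-H1 at the transition state the guess stood at 1.33 Å, 0.01 Å too long. H1-O4 moves from 1.34 Å at the top to 0.98 Å at the finish. At the top the angle C1-H1-O4 comes to 164°. Turn now to the other contacts at the metal. At the outset Rh6-O5 is 2.05 Å, at the top 2.10 Å, at the finish 2.17 Å. The angle O5-Rh6-C1 measures 102° at the top. The angle N3-Rh6-C1 is 77° at the top and 79° at the finish.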